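`CO[C:3](=O)[C@@:6]1(C)[CH:4]=[CH:9][C:1](N(C)C(C)=O)=[CH:2]1>>CO[C:3](=O)[C@@H:4]1[C:6](C)=[CH:2][C:1](N(C)C(C)=O)=[CH:9]1`

`CO[C:3](=O)[C@@:6]1(C)[CH:4]=[CH:9][C:1](c2cc(F)cc(F)c2)=[CH:2]1>>CO[C:3](=O)[C@@H:4]1[C:6](C)=[CH:2][C:1](c2cc(F)cc(F)c2)=[CH:9]1`

The pair shown is made of two reactions of a single class: each time, from left to right as drawn, a [1,5]-sigmatropic shift of an acyl group around a cyclopentadiene ring.

The acetyl(methyl)amino member and the 3,5-difluorophenyl member are built on one five-membered carbon ring, which carries a methyl group and an ester group on each side of both reactions. On the left-hand side of each reaction, the ring atom C6 bears both of these groups, with the carbonyl carbon C3 of the ester bonded directly to it, and C4 bears a hydrogen. On the right-hand side, C4 bears the ester group as well as that hydrogen, and C6 bears the methyl group alone.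

In both members, the same bonds differ between the two sides. The right-hand side has the new bond C3-C4, and C3-C6 is lost. In the ring, C4-C9 drops to a single bond, as does C1-C2, while C6-C2 rises to a double bond, as does C9-C1.

The one group changed is the group on C1. In the acetyl(methyl)amino member, it is an acetyl(methyl)amino group, bonded to the ring through its nitrogen. In the 3,5-difluorophenyl member, it is a 3,5-difluorophenyl group, bonded through a carbon of the fluorinated ring. On both sides of each reaction, this group stands on C1, an end of both C1-C2 and C9-C1. C1 is bonded to neither C4 nor C6, and lies two ring bonds from each of them.

Two reaction energies within 1.0 kcal/mol of each other are too close to call; otherwise the more negative one is named as the lower; a reaction energy is, for both members, the difference between the reactant and the product, each at its lowest located minimum, left-hand side subtracted from right-hand side; structures are not part of the comparison: reactants and products are those of B3LYP-D3(BJ)/def2-SVP, and so are the harmonic frequencies; neither the level nor the medium changes: each number is a reaction energy at B3LYP-D3(BJ)/def2-SVP in the gas phase; the conditions behind a free energy are an ideal gas at 1 atm for each molecule, and 298.15 K.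

In electronic energy the reaction energy of the acetyl(methyl)amino member is -3.8 kcal/mol and that of the 3,5-difluorophenyl member -4.4 kcal/mol: a difference of 0.6 kcal/mol, too close to call.

The acetyl(methyl)amino member's reaction energy in free energy amounts to -4.4 kcal/mol, the 3,5-difluorophenyl member's to -3.3 kcal/mol: the acetyl(methyl)amino member is lower in reaction energy by 1.1 kcal/mol.

The 3,5-difluorophenyl member's reaction energy less the acetyl(methyl)amino member's equals the energy of an exchange on paper, in which the 3,5-difluorophenyl member's reaction runs forwards and the acetyl(methyl)amino member's backwards.

The shifts from electronic energy to free energy are -0.6 kcal/mol (the acetyl(methyl)amino member) and +1.1 kcal/mol (the 3,5-difluorophenyl member); with its sign, the difference is -0.6 kcal/mol before and +1.1 kcal/mol after the change, 1.7 kcal/mol apart.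

From 121 reactions of this class 126 pairs were formed and counted: by size, reaction energies shift by 0.8 kcal/mol in the median and differences change by 0.4 kcal/mol; eight in ten differences change by no more than 1.1 kcal/mol; of 60 pairs with a lower member in electronic energy, that member is still the lower in free energy in 49, the other one in none, and the call is too close in 11; this pair is one of the pairs counted for the class.

If a pair is a new one of this class, the difference in free energy can be put equal to the one in electronic energy, a rule that is off by 1.1 kcal/mol or less eight times out of ten; of the 60 ranked pairs the ranking survives in 49; a difference changes by 0.4 kcal/mol in the median, a reaction energy on its own shifts by 0.8 kcal/mol: at least twice as much; whether the harmonic treatment is right in itself, these counts do not say.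

For this pair the rule is off by 1.7 kcal/mol, a miss outside the 1.1 kcal/mol that covers eight pairs in ten; in electronic energy no lower member can be named, while in free energy the acetyl(methyl)amino member lies lower.

How often such an estimate holds was counted on some computed cases of the class; for further cases it may hold less often.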